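`[N-:4]=[N+:7]=[O:6].C[C:2]#[C:1]c1cccc(F)c1`

I start with the ring: at the saddle point, five reacting atoms, O6, N7, N4, C1 and C2, form it, in the step `[N-:4]=[N+:7]=[O:6].C[C:2]#[C:1]c1cccc(F)c1>>C[c:2]1[o:6][n:7][n:4][c:1]1-c1cccc(F)c1`.

As drawn, from left to right, this step is a 1,3-dipolar cycloaddition of nitrous oxide to an alkyne.

Now I read the two partners. N4 is the end nitrogen, with the formal negative charge. N7 stands in the middle, with the formal positive charge. O6 is the other end. In the alkyne, C2 carries the methyl group and C1 carries the aryl ring with its fluorine. So O6 goes to the methyl-bearing carbon and N4 goes to the aryl-bearing carbon. Two bonds form: O6-C2 and N4-C1. C2-C1 is a triple bond on the left and a bond of the new ring on the right.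

Next I fix where the structures come from. The saddle point and the minima on both sides were optimised at B3LYP-D3(BJ)/def2-SVP in gas phase. Every other level here is a single point on those structures. That leaves me three questions. How high is the barrier at each level? What reaction energy does each level give? How far does each barrier stand from the one at the geometry's own level?

Before any energy, I settle the convention: read every energy as electronic energy at B3LYP-D3(BJ)/def2-SVP in the gas phase unless the sentence names something else, and every barrier as measured from the separated molecules.

I begin at home, where the calculation has a barrier in electronic energy above the separated molecules at B3LYP-D3(BJ)/def2-SVP in the gas phase that comes to 24.8 kcal/mol. Now I go through the other levels by name. The next one changes the basis set alone, and its single point yields a barrier in electronic energy above the separated molecules at B3LYP-D3(BJ)/6-31G(d)//B3LYP-D3(BJ)/def2-SVP in the gas phase that comes to 23.1 kcal/mol. Then I change both functional and basis set, and the saddle point comes out with a barrier in electronic energy above the separated molecules at PBE0-D3(BJ)/def2-TZVP//B3LYP-D3(BJ)/def2-SVP in the gas phase that comes to 28.3 kcal/mol. My final level brings yet another functional and basis set, and it delivers a barrier in electronic energy above the separated molecules at ωB97X-D/6-311+G(d,p)//B3LYP-D3(BJ)/def2-SVP in the gas phase that comes to 30.7 kcal/mol.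

Now the product side, in the same order. At home I have a reaction energy in electronic energy between the separate, relaxed molecules of the two sides at B3LYP-D3(BJ)/def2-SVP in the gas phase that comes to -44.2 kcal/mol. The change of basis set yields a reaction energy in electronic energy between the separate, relaxed molecules of the two sides at B3LYP-D3(BJ)/6-31G(d)//B3LYP-D3(BJ)/def2-SVP in the gas phase that comes to -48.2 kcal/mol. The next level yields a reaction energy in electronic energy between the separate, relaxed molecules of the two sides at PBE0-D3(BJ)/def2-TZVP//B3LYP-D3(BJ)/def2-SVP in the gas phase that comes to -46.2 kcal/mol. My final level yields a reaction energy in electronic energy between the separate, relaxed molecules of the two sides at ωB97X-D/6-311+G(d,p)//B3LYP-D3(BJ)/def2-SVP in the gas phase that comes to -44.3 kcal/mol.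

That leaves the third question, and I keep the same order of levels for the barriers. With B3LYP-D3(BJ)/def2-SVP as the reference, B3LYP-D3(BJ)/6-31G(d)//B3LYP-D3(BJ)/def2-SVP gives a barrier, counted from the separated molecules, that is 1.7 kcal/mol lower, in electronic energy in the gas phase. I move on to the second single point. With B3LYP-D3(BJ)/def2-SVP as the reference, PBE0-D3(BJ)/def2-TZVP//B3LYP-D3(BJ)/def2-SVP gives a barrier, counted from the separated molecules, that is 3.5 kcal/mol higher, in electronic energy in the gas phase. One level remains. With B3LYP-D3(BJ)/def2-SVP as the reference, ωB97X-D/6-311+G(d,p)//B3LYP-D3(BJ)/def2-SVP gives a barrier, counted from the separated molecules, that is 5.9 kcal/mol higher, in electronic energy in the gas phase.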